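`C=C1N(C)[C:9]1=[O:3].[H][H]`

C9 is the carbonyl carbon of a three-membered ring; its ring neighbours are a nitrogen that carries a methyl group and a carbon that carries an exocyclic methylene group: `C=C1N(C)[C:9]1=[O:3].[H][H]>>C=C1N(C)[CH:9]1[OH:3]`. What changes in this step is this: a carbon-hydrogen bond forms, a hydrogen-oxygen bond forms, a hydrogen-hydrogen bond breaks and a carbon-oxygen double bond becomes a single bond; the class of this step holds steps that start from two molecules, taken from a public data set and computed anew, that share one pattern of such changes with it. Membership goes by the changing bonds and by which of them share an atom, not by what else the molecules bear; the largest member has 9 non-hydrogen atoms.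

Now the atoms, for my own use. As drawn, C9 has three neighbours, all of them heavy atoms, and it carries no hydrogen. O3 is the carbonyl oxygen, bound to C9 and to nothing else. The carbon next to C9 in the ring is doubly bound to its methylene group, which places C9 between the ring nitrogen and an alkene carbon. The second molecule is plain hydrogen: Ha and Hb, each with the other as its one neighbour. Both reacting ends of the ring molecule belong to one carbonyl group, and both incoming atoms belong to one hydrogen molecule. C9-Hb forms at the carbon end. O3-Ha forms at the oxygen end. Ha-Hb breaks, and C9-O3 drops to a single bond. At the saddle point, C9, O3, Ha and Hb form a ring of four atoms. What is new in the product is a hydroxyl group, O3 with Ha, and a hydrogen, Hb, on the same carbon, which now has four neighbours.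

In this class two molecules meet at the saddle point; its barriers here are measured from the separated molecules, at B3LYP-D3(BJ)/def2-SVP, on that level's own geometries and harmonic frequencies, each gas ideal at 1 atm, 298.15 K. Zero-point energy, thermal enthalpy and entropy all change on the way up; the first two changes, and minus the temperature times the third, make the electronic barrier a free energy of activation. +8.4 kcal/mol: that is the correction of this step, whose barrier is 70.1 kcal/mol in electronic energy and 78.5 kcal/mol in free energy. The entropy term alone comes to +8.8 kcal/mol: at the saddle point two molecules move as one unit, and free motion has turned into vibration. 44 steps of the class are counted: their median correction is +8.9 kcal/mol, and four of five run from +8.0 kcal/mol to +10.2 kcal/mol; this step's correction lies inside that range. With only the electronic barrier of a further step in hand: add 8.9 kcal/mol, keep 1.3 kcal/mol as margin; at least four of five counted steps lay inside. On this step the rule predicts 79.0 kcal/mol, the calculation finds 78.5 kcal/mol, 0.5 kcal/mol away, inside the margin.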